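`CC(C)[C:9]#[N+:6][N-:8][C:1](c1ccccc1)=[O:4]`

For the bonds to be made and broken, with C9, N6, N8, C1 and O4 as the labelled atoms, take the reaction as drawn: `CC(C)[C:9]#[N+:6][N-:8][C:1](c1ccccc1)=[O:4]>>CC(C)[c:9]1[n:6][n:8][c:1](-c2ccccc2)[o:4]1`. As drawn, from left to right, this step is a ring closure of an N-acyl nitrile imine to a 1,3,4-oxadiazole.

One bond has to be made from scratch, and that is C9-O4. No bond has to break outright. The other three changes are changes of order between atoms that stay joined. C9-N6 is drawn as a triple bond in the reactant and drops to a double bond. N8-C1 is drawn as a single bond in the reactant and rises to a double bond. C1-O4 is the carbonyl of the reactant and drops to a single bond.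

The reactant, `CC(C)[C:9]#[N+:6][N-:8][C:1](=[O:4])c1ccccc1`, is an open molecule with five atoms in a row: C9, N6, N8, C1 and O4. C9 stands at one end of that row and carries an isopropyl group. N6 bears a formal plus charge and N8, its neighbour, a formal minus charge. C1 carries a phenyl ring as well as its oxygen, and O4 stands at the other end of the row with no further neighbour. The isopropyl group and the phenyl ring take part in none of the bond changes as drawn, and the link between the two nitrogens stays a single link in both drawings.

The product, `CC(C)[c:9]1[n:6][n:8][c:1](-c2ccccc2)[o:4]1`, has a new five-membered ring, closed through C9-O4, with O4 bonded to both C9 and C1, and the formal charges on N6 and N8 are gone.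

Geometries from B3LYP-D3(BJ)/def2-SVP; on them electronic energies in the gas phase, barriers from the reactant at its lowest located minimum. This step's barrier reads 7.2 kcal/mol at B3LYP/def2-SVP and 6.1 kcal/mol at B3LYP-D3(BJ)/def2-SVP, a move by -1.1 kcal/mol. Of its class 44 steps are computed alike: for them that move has a median of -1.2 kcal/mol, and eight of ten lie between -1.3 kcal/mol and -0.9 kcal/mol: this step lies inside that span. For a next step of this class computed alike: add the class's median to the barrier at B3LYP/def2-SVP and allow for 0.3 kcal/mol: so near the sum came to the barrier at B3LYP-D3(BJ)/def2-SVP in eight of ten or more of these steps. Tried on this step: 6.0 kcal/mol expected, 6.1 kcal/mol found at B3LYP-D3(BJ)/def2-SVP: off by 0.1 kcal/mol, inside the allowance.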